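Which bonds have to be made and broken in `CC/[CH:5]=[N+:3](/C)[O-:2].COC[C:6]#[CH:9]>>CC[C@H:5]1[N:3](C)[O:2][C:6](COC)=[CH:9]1`, and how high is the barrier?

Two bonds have to be made: C5-C9 and O2-C6. No bond breaks; what remains is a change of bond order. C5-N3 drops to a single bond, and C9-C6 drops to a double bond. N3-O2 is drawn single on both sides.

Let us read the two reactants atom by atom. In the left-hand one, C5 carries an ethyl group and one hydrogen and is drawn with a double bond to N3. N3 carries a methyl group and a formal positive charge. O2 is bonded to N3 and carries a formal negative charge. So O2, N3 and C5 make a chain of three atoms, and its two ends, O2 and C5, are the atoms that take up new bonds.

In the right-hand reactant, C6 and C9 are the two carbons of the triple bond. C6 carries the methoxymethyl group, and C9 is the terminal carbon with its hydrogen.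

Now join the ends of the chain to the two carbons of the alkyne. C5 pairs with C9, and O2 pairs with C6, the carbon that bears the methoxymethyl group. Walk round the product: C5, N3, O2, C6, C9 and back to C5. That is a five-membered ring, with C9-C6 as its one double bond. N3 now has three single bonds, both formal charges are gone, and the product is drawn neutral. C5 keeps its ethyl group and its hydrogen and is a stereocentre as drawn. Both new bonds form in the same step.

Energies are electronic, at B3LYP-D3(BJ)/def2-SVP; the barrier is counted from the complex of the two partners; each number in a solvent rests on single points at the gas-phase geometries and is set against the gas phase; 0.5 kcal/mol or less counts as about the same. The calculation finds a barrier of 14.5 kcal/mol in the gas phase for this step. At this saddle point the reacting atoms form a ring of five atoms. In the conductor-like model acetonitrile raises the barrier by 1.5 kcal/mol and toluene raises it by 0.8 kcal/mol. In SMD acetonitrile raises the barrier by 1.2 kcal/mol and toluene raises it by 0.5 kcal/mol: the second counts as about the same as in the gas phase. For each solvent the two continuum models, the conductor-like one and SMD, give barriers within 0.5 kcal/mol of each other. Charges are IAO charges. The labelled atoms are O2, N3 and C5 of the left-hand reactant and C6 and C9 of the alkyne; at them C5-C9 and O2-C6 form, C5-N3 drops to a single bond, and C9-C6 drops to a double bond. The labelled atoms bear 0.23 e less charge, whatever its sign, at the transition state than at the reactant end of the path. Take 100 steps computed alike whose labelled atoms bear over 0.10 e less charge, signs aside, at the transition state: acetonitrile in the conductor-like model lowers the barrier in 31 of them, leaves it about the same in 37 and raises it in 32; this step is among the 32 with the higher barrier; in SMD acetonitrile raises this step's barrier.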